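The bonds to be made and broken are read off the step as drawn, `CC(=O)[C:2](=[O:3])[CH2:8][C:5](C)=O>>CC(=O)[C:2]([O:3][C:5](C)=O)=[CH2:8]`: C5-O3 has to be made and C5-C8 has to be broken. By its class are meant the steps of two public data sets, computed anew, that share its pattern of bonds formed, broken and changed in order between the same elements. The reactant, `CC(=O)[C:2](=[O:3])[CH2:8][C:5](C)=O`, is an open chain of six carbon atoms with three ketone groups. C2 is a carbonyl carbon: it carries O3, an acetyl group and the methylene carbon C8, and its carbonyl group stands directly beside that of the acetyl group. C8 bears two hydrogens and lies between the carbonyl carbons C2 and C5. C5 carries a methyl group and a carbonyl oxygen of its own, which has no label. The unit made up of C5, its methyl group and its oxygen is attached to C8 in the reactant and to O3 in the product. C5-C8 breaks and C5-O3 forms, and in the same step C2-C8 rises to a double bond and C2-O3 drops to a single bond. No hydrogen changes place: C8 bears its two hydrogens on both sides of the arrow, and the acetyl group stays bonded to C2. At the saddle point C2, O3, C5 and C8 form a ring of four atoms. What is new in the product, `CC(=O)[C:2]([O:3][C:5](C)=O)=[CH2:8]`, is a terminal methylene group at C8, doubly bonded to C2, and an ester link through O3, which now joins C2 to C5; the compound is the acetate of an enol, with the acetyl group on C2 as its remaining ketone. Electronic energies in the gas phase, barriers from the minimum at the reactant end of the path; both levels on geometries from B3LYP-D3(BJ)/def2-SVP. This step's barrier reads 51.6 kcal/mol at M06-2X/def2-TZVP and 50.7 kcal/mol at ωB97M-V/def2-TZVP, a move by -0.9 kcal/mol. The class's own record, 241 steps computed alike: a median move of -0.4 kcal/mol, eight of ten from -1.3 kcal/mol to +0.7 kcal/mol: this step lies inside that span. Between M06-2X/def2-TZVP and ωB97M-V/def2-TZVP the class's median move is small, -0.4 kcal/mol: on a next step of this class computed alike it is the allowance that counts: 1.1 kcal/mol around the barrier at M06-2X/def2-TZVP with the median added, as in eight of ten or more of these steps. For this step the sum is 51.2 kcal/mol and the barrier at ωB97M-V/def2-TZVP 50.7 kcal/mol: 0.5 kcal/mol apart, within the allowance; with nothing added the two barriers lie 0.9 kcal/mol apart; this step is itself among the 241 steps counted.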